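In `[CH:5]#[N+:1][O-:7]` the carbon C5 carries one hydrogen and is bonded to N1, which bears the formal positive charge; O7, on the other side of N1, bears the negative one. In `[CH2:2]=[CH:6]C(=O)OC(C)C` the alkene carbon C6 carries the isopropyl ester group, and C2 is an unsubstituted methylene end.

Which bonds must change to reach `CC(C)OC(=O)[C@H:6]1[CH:5]=[N:1][O:7][CH2:2]1`? C5-C6 forms and O7-C2 forms. That closes a ring of five atoms in the product, with the ester group on C6.

How high should the climb be? The forecaster reasoned that a dipole without substituents would meet few obstacles on its approach to a monosubstituted alkene. It reasoned that the acrylate in its s-trans shape would keep the conjugation of alkene and carbonyl group. The forecaster expected this functional to give a barrier somewhat above that of the functional used for the geometry.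

How much energy should be set free? The forecaster argued that two pi bonds would be traded for two sigma bonds, and that the lost conjugation of ester and alkene would take back only a small part.

Before any energy is quoted, the convention: barriers are counted from the separated molecules; unless something else is named they are given in electronic energy, in the gas phase, at ωB97M-V/def2-TZVP//B3LYP-D3(BJ)/def2-SVP. For the saddle point with the ester carbonyl group s-trans to the reacting double bond, the calculation finds a barrier of 12.7 kcal/mol in electronic energy above the separated molecules at ωB97M-V/def2-TZVP//B3LYP-D3(BJ)/def2-SVP in the gas phase. The blind forecast of 11.5 kcal/mol for the barrier in electronic energy above the separated molecules at ωB97M-V/def2-TZVP//B3LYP-D3(BJ)/def2-SVP in the gas phase came out 1.2 kcal/mol too low, which counts as a hit.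

The step ends with a -46.4 kcal/mol reaction energy in electronic energy between the separate, relaxed molecules of the two sides at ωB97M-V/def2-TZVP//B3LYP-D3(BJ)/def2-SVP in the gas phase. On that quantity, the blind forecast of -46.0 kcal/mol for the reaction energy in electronic energy between the separate, relaxed molecules of the two sides at ωB97M-V/def2-TZVP//B3LYP-D3(BJ)/def2-SVP in the gas phase came out 0.4 kcal/mol too high, which counts as a hit.

What does the same saddle point give in other kinds of energy? Zero-point energy is the vibrational energy that a molecule keeps even in its lowest state. With it included, the step has a barrier of 14.2 kcal/mol in electronic energy with zero-point energy above the separated molecules at ωB97M-V/def2-TZVP//B3LYP-D3(BJ)/def2-SVP in the gas phase. The next kind yields a barrier of 13.1 kcal/mol in enthalpy above the separated molecules at ωB97M-V/def2-TZVP//B3LYP-D3(BJ)/def2-SVP in the gas phase. Then comes a barrier of 24.9 kcal/mol in free energy (harmonic, 1 atm) above the separated molecules at ωB97M-V/def2-TZVP//B3LYP-D3(BJ)/def2-SVP in the gas phase. As for that correction, going from electronic energy to free energy (harmonic, 1 atm) at B3LYP-D3(BJ)/def2-SVP in the gas phase raises the barrier, counted from the separated molecules, by 12.2 kcal/mol.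

What do the low modes and the standard state do? With the low modes treated separately the result is a barrier of 25.5 kcal/mol in free energy (low modes after Grimme, 1 atm) above the separated molecules at ωB97M-V/def2-TZVP//B3LYP-D3(BJ)/def2-SVP in the gas phase. At the other standard state one obtains a barrier of 23.6 kcal/mol in free energy (low modes after Grimme, 1 M) above the separated molecules at ωB97M-V/def2-TZVP//B3LYP-D3(BJ)/def2-SVP in the gas phase.

What do other levels say for the same geometries? Side by side, the barrier in electronic energy above the separated molecules in the gas phase, always with the saddle point and the minima on both sides as optimised at B3LYP-D3(BJ)/def2-SVP, comes to 8.8 kcal/mol at B3LYP-D3(BJ)/def2-SVP, 12.4 kcal/mol at B3LYP/6-31G(d), 10.0 kcal/mol at PBE0-D3(BJ)/def2-TZVP and 12.7 kcal/mol at ωB97M-V/def2-TZVP. Against the geometry's own level, in electronic energy in the gas phase, the change from B3LYP-D3(BJ)/def2-SVP to B3LYP/6-31G(d)//B3LYP-D3(BJ)/def2-SVP raises the barrier, counted from the separated molecules, by 3.7 kcal/mol. Likewise, in electronic energy in the gas phase, the change from B3LYP-D3(BJ)/def2-SVP to PBE0-D3(BJ)/def2-TZVP//B3LYP-D3(BJ)/def2-SVP raises the barrier, counted from the separated molecules, by 1.2 kcal/mol.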